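Start with what sits around the reacting atoms in `C/[N:5]=[C:9](\N)[C@@H:3](N)[C:1]#N`. C3 is a saturated carbon that carries one hydrogen, an amino group and the cyano group, whose carbon is C1. Next to C3 stands C9, which bears an amino group of its own and is double-bonded to N5. N5 in turn carries a methyl group. In the product `C[N:5]([C:1]#N)/[C:9](N)=[CH:3]/N` the cyano group has moved over to N5.

The bookkeeping can be read from the two drawings. N5-C1 forms. C3-C1 breaks. C3-C9 rises to a double bond, and C9-N5 drops to a single bond. The reacting atoms C1, C3, C9 and N5 form a ring of four atoms at the transition state.

What would one expect from the structures alone? The forecaster pictured the cyano group leaving C3 as a cyanide-like fragment that crosses over to N5. It reasoned that the positive charge left on C3 would be spread over the amino group and the neighbouring amidine unit. The forecaster therefore expected the bond from C3 to be mostly gone before the bond to N5 amounted to anything. The forecaster thought that a free ion pair would be no resting place in the gas phase, so it expected recapture by N5 in the same continuous motion through a single transition state. The forecaster judged that four-centre shifts should be costly since the migrating carbon could not bond well to both ends at once, and it reasoned that the donor groups would ease the cost. The forecaster pictured partial bonding to both ends at the top, so it expected the transition state to lie centrally.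

Now the path itself, from the reactant end. Two conventions are needed for it: barriers are counted from the minimum at the reactant end of the path; unless something else is named they are given in electronic energy, in the gas phase, at B3LYP-D3(BJ)/def2-SVP, and the bond orders are of Wiberg's kind, in the IAO basis.

The thing to watch on the way up is where C1 stands between its old partner and its new one. In the calculation, at 26% of the stretch of the path in which the bonds change the electronic energy at B3LYP-D3(BJ)/def2-SVP in the gas phase is 35.3 kcal/mol above the minimum at the reactant end of the path, with N5-C1 at 1.92 Å (bond order 0.26), C3-C1 at 1.58 Å (0.92). With N5-C1 already forming, C3-C1 is still largely intact, not mostly gone as the forecaster expected.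

How high is the top? The path's own summit is a barrier in electronic energy above the minimum at the reactant end of the path at B3LYP-D3(BJ)/def2-SVP in the gas phase that comes to 54.2 kcal/mol. A second look at the same geometries yields a barrier in electronic energy above the minimum at the reactant end of the path at ωB97M-V/def2-TZVP//B3LYP-D3(BJ)/def2-SVP in the gas phase that comes to 58.3 kcal/mol. On the height, the blind forecast of 40.0 kcal/mol for the barrier in electronic energy above the minimum at the reactant end of the path at B3LYP-D3(BJ)/def2-SVP in the gas phase was 14.2 kcal/mol too low.

Where on the path does that summit stand? The blind forecast that the transition state would be central does not hold: judged by how far the bond changes have come, the transition state is late.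

Beyond the top, look again at the two bonds to C1, this time close to the product end. There, at 98% of the stretch of the path in which the bonds change the electronic energy at B3LYP-D3(BJ)/def2-SVP in the gas phase is 38.3 kcal/mol above the minimum at the reactant end of the path, with N5-C1 at 1.36 Å (bond order 1.12), C3-C1 at 2.30 Å (0.08).

Is there any stop between the two ends? As to the shape of the profile, the blind forecast that the path would run in one stage holds: the path runs in one stage.

That leaves the sequence of the two bonds to C1: the forecast that C3-C1 would change before N5-C1 along the path is one that the numbers lean against: they put N5-C1 ahead, though not by enough on every measure for a firm call.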